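I begin with the groups next to the metal, in this step: `[RhH2+:1]<-1(<-[OH]C)(<-[P:3](C)(C)C)(<-[P:2](C)(C)C)<-[CH2:6]=[CH:5]1C[C@H](c1ccc(cc1)OCCCN1CCCCC1)O>>[RhH+:1](<-[P:3](C)(C)C)([C@@H:5](C[C@H](c1ccc(cc1)OCCCN1CCCCC1)O)[CH3:6])(<-[P:2](C)(C)C)<-[OH]C`

An arrow in the drawing shows a ligand atom that lends electrons to the metal, and neighbouring carbons with arrows are held side-on as one unit. At the start Rh1 holds two trimethylphosphine ligands and methanol. The source of both energies and geometries is a neural network potential, OrbMol v2. I find the alkene at C5 and C6, with a chain on C5. I trace that chain: a carbon, then a carbon with a hydroxyl group and a benzene ring, then an ether tail ending in a piperidine ring. At the start the alkene is already lined up with the bond from Rh1 to H1. What happens here is an insertion of an alkene into one rhodium-hydrogen bond of a cationic dihydride. The complex bears a single positive charge overall, and the counterion was left out. I read the end of the drawing next: C5 is bonded to Rh1, and C6 has become a methyl carbon.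

Given the drawing, the type of step and a note on the start, and no number, the forecaster took the metal for an electron-poor cationic centre with two hydrides, one that polarised the alkene strongly. It judged that H1 had a short slide onto the terminal carbon C6 while C5 tightened onto the metal, with little reorganisation needed. It thought the compact, donating phosphines made the hydride more nucleophilic without crowding the saddle, and that the weakly held methanol could relax and support the unsaturated product. It counted the secondary alkyl at C5 as a cost, with some strain against the phosphines and a less favourable metal-bound carbon than a primary one, and it treated the hydroxyl, aryl and amine portions of the chain as bystanders, though a hydroxyl or a beta hydrogen might lend the product a helpful contact. It settled on a low barrier, as for hydride migration in a pre-aligned complex, and a mildly downhill step, with a carbon-hydrogen bond and a metal-alkyl bond replacing a metal-hydride bond and the alkene pi bond, offset by a vacant site. It let Rh1-H1 stretch moderately at the saddle, reasoning that hydrogen migrations keep strong metal contact.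

Now I read the calculation, point by point. C6-H1 forms, and Rh1-H1 and Rh1-C6 pass into an agostic contact. I follow H1 first. Rh1-H1 is 1.57 Å before the step, 1.62 Å at the saddle and 1.86 Å after the step. On Rh1-H1 at the saddle point the forecaster gave 1.68 Å, which is 0.06 Å too long. No length is given for C6-H1 in the transition state, where the method is less certain. C6-H1 is 1.19 Å after the step. The drawing omits it, but at the end H1 and C6 are still held by Rh1, an agostic contact. Rh1-C6 moves from 2.29 Å through 2.25 Å in the transition structure to 2.33 Å. I turn to the carbons of the alkene. C5-C6 goes from 1.37 Å through 1.42 Å in the transition structure to 1.49 Å. At the saddle point Rh1-C5 is 2.14 Å, after the step 2.05 Å. I keep the phosphines in view. Rh1-P2 is 2.39 Å before the step, 2.34 Å in the transition structure and 2.24 Å after the step. Rh1-P3 stands at 2.32 Å at the saddle, against 2.27 Å before the step and 2.37 Å after the step. I take the energies last. OrbMol v2 approximates ωB97M-V/def2-TZVPD; a small network trained at this level on like steps corrected its electronic energies. The electronic energies contain no zero-point energy, while a hydrogen moves in this step. Energies are gas-phase electronic energy, counted from the starting form. I read an activation barrier of 3.9 kcal/mol and 5.4 kcal/mol for the reverse step. The path began from a single starting conformer. On the barrier the forecaster offered 7.0 kcal/mol, which is 3.1 kcal/mol too high. The end lies 1.5 kcal/mol below the start. On end minus start the forecaster offered -6.0 kcal/mol, which is 4.5 kcal/mol too low. Forms with the ligands rearranged were not computed.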